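In `N#[C:7][CH2:3][CH:9](O)[OH:4]` the carbon C9 carries two hydroxyl groups, one of them with the oxygen O4, and a hydrogen. Its neighbour is the methylene carbon C3, and C3 in turn holds the cyano carbon C7. The chain O4, C9, C3, C7 is thus drawn without a gap, with the nitrile nitrogen at one end and the hydroxyl hydrogen at the other.

Which bonds must change to give `[CH2:3]=[CH:9]O` and `N#[C:7][OH:4]`? The cyano group leaves its methylene carbon, so C3-C7 breaks. The hydroxyl group leaves its carbon as well, so C9-O4 breaks. The two departing groups join each other, and O4-C7 forms. What remains of the chain is C9-C3, which rises to a double bond, with the second hydroxyl group still on C9.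

What does the saddle point look like? The reacting atoms O4, C7, C3 and C9 form a ring of four atoms there. Its geometry, and those of the minima on both sides, were optimised at B3LYP-D3(BJ)/def2-SVP; every other level is a single point on these structures.

How high is the climb, and how far does the number depend on the level that is named with it? An energy needs its convention: barriers are counted from the minimum at the reactant end of the path; unless something else is named they are given in electronic energy, in the gas phase, at B3LYP-D3(BJ)/def2-SVP.

What does the dispersion term alone do? Here at B3LYP-D3(BJ)/def2-SVP, in electronic energy, the D3(BJ) dispersion term moves the barrier, counted from the minimum at the reactant end of the path, by 0.3 kcal/mol, which counts as about the same.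

What happens on going to the next level? In the calculation, going from B3LYP-D3(BJ)/def2-SVP to M06-2X/def2-TZVP//B3LYP-D3(BJ)/def2-SVP, in electronic energy in the gas phase, raises the barrier, counted from the minimum at the reactant end of the path, by 8.5 kcal/mol.

And for the remaining level? In this case going from B3LYP-D3(BJ)/def2-SVP to ωB97M-V/def2-TZVP//B3LYP-D3(BJ)/def2-SVP, in electronic energy in the gas phase, raises the barrier, counted from the minimum at the reactant end of the path, by 5.5 kcal/mol.

Now the barriers themselves, level by level: with the saddle point and the minima on both sides kept as optimised at B3LYP-D3(BJ)/def2-SVP, the barrier in electronic energy above the minimum at the reactant end of the path in the gas phase comes to 73.7 kcal/mol at B3LYP-D3(BJ)/def2-SVP, 74.0 kcal/mol at B3LYP/def2-SVP, 82.1 kcal/mol at M06-2X/def2-TZVP and 79.1 kcal/mol at ωB97M-V/def2-TZVP.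

Where does the product end of the path lie? At the geometry's own level the step has a reaction energy in electronic energy between the minima at the two ends of the path at B3LYP-D3(BJ)/def2-SVP in the gas phase that comes to 25.5 kcal/mol. Leaving the dispersion term out gives a reaction energy in electronic energy between the minima at the two ends of the path at B3LYP/def2-SVP//B3LYP-D3(BJ)/def2-SVP in the gas phase that comes to 24.6 kcal/mol. The next single points yield a reaction energy in electronic energy between the minima at the two ends of the path at M06-2X/def2-TZVP//B3LYP-D3(BJ)/def2-SVP in the gas phase that comes to 29.8 kcal/mol. The remaining level gives a reaction energy in electronic energy between the minima at the two ends of the path at ωB97M-V/def2-TZVP//B3LYP-D3(BJ)/def2-SVP in the gas phase that comes to 30.3 kcal/mol.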